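`FC(F)(F)[C:1]#[N+:2][O-:7].N#CC/[N:8]=[CH:4]/c1ccccc1>>N#CC[N:8]1[C:1](C(F)(F)F)=[N:2][O:7][C@@H:4]1c1ccccc1`

`Cl[C:1]#[N+:2][O-:7].N#CC/[N:8]=[CH:4]/c1ccccc1>>N#CC[N:8]1[C:1](Cl)=[N:2][O:7][C@H:4]1c1ccccc1`

The two reactions shown share their class: either one, taken from left to right as drawn, is a 1,3-dipolar cycloaddition of a nitrile oxide to an imine.

Both the trifluoromethyl member and the chloro member have the same imine on the left-hand side: N8 is double-bonded to C4, a cyanomethyl group stands on N8, and a phenyl group stands on C4. The other molecule on the left-hand side is a nitrile oxide, a chain of three atoms, C1, N2 and O7, with a triple bond between C1 and N2, a formal positive charge on N2 and a formal negative charge on O7. The right-hand side of each reaction is a single molecule containing a five-membered ring of C1, N2, O7, C4 and N8. This ring holds two bonds that the left-hand side lacks: C1-N8 forms and O7-C4 forms, joining each end of the chain to the imine. C1-N2 is a double bond on the right-hand side, and its triple bond is gone. N8-C4 drops to a single bond. The formal charges on N2 and O7 are gone as well.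

The one group that differs is the substituent on C1: a trifluoromethyl group in the trifluoromethyl member and a chlorine atom in the chloro member. On the left-hand side it stands on C1 at the carbon end of the nitrile oxide; on the right-hand side it stands on C1 in the ring. On each side it is therefore bonded directly to an atom whose bonds change.

A difference of 1.0 kcal/mol or less is too close to call; above that, the lower reaction energy is the more negative or less positive one; in the solvent model no structure is relaxed again: reactants and products stand as optimised in the gas phase; the four reaction energies are electronic energies, computed at B3LYP-D3(BJ)/def2-SVP; for both members the reaction energy is taken between the separate, relaxed molecules of the two sides, right-hand side less left-hand side.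

The reaction energies in the gas phase are -39.3 kcal/mol (the trifluoromethyl member) and -45.0 kcal/mol (the chloro member), so that the chloro member lies 5.7 kcal/mol lower.

Taken in a conductor-like polarizable continuum model of acetonitrile, the reaction energy is -40.0 kcal/mol in the trifluoromethyl member's case and -45.1 kcal/mol in the chloro member's; the two differ by 5.1 kcal/mol, with the chloro member the lower.

Run the chloro member's reaction forwards and the trifluoromethyl member's backwards, on paper: the energy of that exchange is the chloro member's reaction energy less the trifluoromethyl member's.

Putting the conductor-like model of acetonitrile in place of the gas phase shifts the trifluoromethyl member's reaction energy by -0.7 kcal/mol and the chloro member's by -0.1 kcal/mol; with its sign, the difference is -5.7 kcal/mol before and -5.1 kcal/mol after the change, 0.6 kcal/mol apart.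

In this class, where 79 pairs of 66 reactions are counted, a reaction energy shifts by 0.7 kcal/mol in the median, a difference by 0.8 kcal/mol (sizes only); eight in ten differences change by 1.4 kcal/mol at most; ranking is possible in the gas phase for 66 pairs: in the conductor-like model of acetonitrile the ranking comes out the same in 65, opposite in none, too close to call in 1; that count includes this pair.

On a further pair from this class, take the difference in the conductor-like model of acetonitrile to be its value in the gas phase: within 1.4 kcal/mol of that value eight times out of ten; the lower member stays the lower in 65 of 66 pairs that can be ranked; for a single reaction energy the median shift, 0.7 kcal/mol, is not above the 0.8 kcal/mol by which a difference changes; the 1.4 kcal/mol reflects how the differences scatter, not how accurate the continuum model is.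

The rule, applied to this pair, misses by 0.6 kcal/mol, within the 1.4 kcal/mol allowed; and the chloro member keeps the lower reaction energy from the gas phase to the conductor-like model of acetonitrile.

How often such an estimate holds was counted on some computed cases of the class; for further cases it may hold less often.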